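`[CH:4]#[N+:6][NH-:1].C[C:7]#[C:5]c1ccccc1`

Hydrogen is all that C4 and N1 carry beyond their own chain in `[CH:4]#[N+:6][NH-:1]`, while `C[C:7]#[C:5]c1ccccc1` has a methyl group on C7 and a phenyl ring on C5. The whole step reads `[CH:4]#[N+:6][NH-:1].C[C:7]#[C:5]c1ccccc1>>C[c:7]1[nH:1][n:6][cH:4][c:5]1-c1ccccc1`. The step drawn here, read from left to right, is a 1,3-dipolar cycloaddition of a nitrile imine to an alkyne.

What are the two molecules? The three-atom partner is the nitrile imine. C4 is joined to N6 by a triple bond and N6 to N1 by a single bond; N6 carries the formal positive charge and N1 the formal negative charge. The two-atom partner is an alkyne with a substituent at each end of its triple bond between C5 and C7.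

Which end meets which? C4-C5 forms between the carbon end of the nitrile imine and the alkyne carbon that bears the phenyl ring. N1-C7 forms between the nitrogen end and the alkyne carbon that bears the methyl group. At the saddle point the reacting atoms form a ring of five atoms.

What happens to the bonds already present? Each of them stays in place as a link between the same two atoms. C4-N6 and C5-C7 are triple as drawn on the left; on the right each is a bond of the ring. N6 and N1 stay joined to each other. The methyl group and the phenyl ring stay on their carbons.

What is new in the product? `C[c:7]1[nH:1][n:6][cH:4][c:5]1-c1ccccc1` is a pyrazole, a five-membered ring that closes through C4, C5, C7, N1 and N6, with both formal charges gone. C4 and N1 each bear a hydrogen, C5 the phenyl ring, C7 the methyl group, and N6 bears nothing beyond its two ring neighbours.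

The geometries come from B3LYP-D3(BJ)/def2-SVP; the barriers, electronic energies in the gas phase, count from the separated molecules. 8.6 kcal/mol at B3LYP-D3(BJ)/def2-SVP, 10.7 kcal/mol at B3LYP-D3(BJ)/def2-TZVP: this step's barrier moves by +2.1 kcal/mol between the two. Over 103 steps of the class, computed alike, that change has a median of +2.5 kcal/mol; its middle eight tenths run from +2.0 kcal/mol to +3.6 kcal/mol: this step lies inside that span. The barrier at B3LYP-D3(BJ)/def2-SVP with the class's median added came within 1.1 kcal/mol of the barrier at B3LYP-D3(BJ)/def2-TZVP in eight of ten or more of these steps: allow for as much on a next step of the class. For this step too the sum came within the allowance: 11.1 kcal/mol, 0.4 kcal/mol from its barrier at B3LYP-D3(BJ)/def2-TZVP.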